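`[BH3-:3][NH3+:4].c1coc([N:5]=[CH2:9])c1>>[BH2:3][NH2:4].c1coc([NH:5][CH3:9])c1`

`[BH3-:3][NH3+:4].N#CC[N:5]=[CH2:9]>>[BH2:3][NH2:4].N#CC[NH:5][CH3:9]`

One class holds both reactions shown: taken from left to right as drawn, either one is a transfer of two hydrogens from an amine borane to an imine.

The 2-furyl member and the cyanomethyl member have the same amine borane on the left-hand side, B3 bonded to N4, beside an imine whose N5 carries a terminal methylene carbon C9 through a double bond. On the right-hand side of each stand the neutral molecule of B3 and N4 and a secondary amine with the former H4 on N5 and C9 as a methyl carbon. In both reactions the new bonds are H4-N5 and H3-C9; H4-N4 and B3-H3 are gone, and C9-N5 drops to a single bond. The formal charges on B3 and N4 are absent on the right-hand side. The one changed group is the substituent on N5: a furan ring bonded through the ring carbon next to its oxygen in the 2-furyl member, a methylene carrying a cyano group in the cyanomethyl member. On both sides this group sits directly on N5, an atom whose bonds change, and that methylene separates the cyano group from N5.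

One definition serves both members: right-hand side less left-hand side, taken between the separate, relaxed molecules of the two sides; at neither level is a structure relaxed again: reactants and products stand as optimised at B3LYP-D3(BJ)/def2-SVP; the four reaction energies are electronic energies, computed for the gas phase; lower means further towards the negative; at 1.0 kcal/mol or less apart, two reaction energies are too close to call.

At B3LYP/def2-SVP the 2-furyl member shows a reaction energy of -30.7 kcal/mol, the cyanomethyl member one of -35.0 kcal/mol: the cyanomethyl member is lower in reaction energy by 4.3 kcal/mol.

For the reaction energy at B3LYP-D3(BJ)/def2-SVP the calculation returns -30.9 kcal/mol for the 2-furyl member and -35.3 kcal/mol for the cyanomethyl member: the cyanomethyl member is lower in reaction energy by 4.4 kcal/mol.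

On paper, the cyanomethyl member's reaction forwards and the 2-furyl member's backwards add up to an exchange, whose energy is the cyanomethyl member's reaction energy less the 2-furyl member's.

From B3LYP/def2-SVP to B3LYP-D3(BJ)/def2-SVP, -0.2 kcal/mol is the shift of the 2-furyl member's reaction energy and -0.3 kcal/mol that of the cyanomethyl member's; the difference reads -4.3 kcal/mol at B3LYP/def2-SVP and -4.4 kcal/mol at B3LYP-D3(BJ)/def2-SVP and so changes by 0.1 kcal/mol.

For 152 counted pairs from 126 reactions of the class, by size, reaction energies shift by 0.3 kcal/mol in the median and differences change by 0.2 kcal/mol; eight in ten differences change by no more than 0.7 kcal/mol; a lower member is named at B3LYP/def2-SVP in 98 pairs; at B3LYP-D3(BJ)/def2-SVP that member stays lower in 90, gives way in none, and the call is too close in 8; this pair is one of the pairs counted for the class.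

In the case of one more pair from this class, the difference at B3LYP/def2-SVP is kept as the estimate at B3LYP-D3(BJ)/def2-SVP, with 0.7 kcal/mol either way covering eight cases out of ten; the ranking is kept in 90 of 98 ranked pairs; single reaction energies are shifted more, but less than twice as much: 0.3 kcal/mol against 0.2 kcal/mol in the median; whether either level is right in itself, these counts do not say.

This pair: a change of 0.1 kcal/mol in the difference, within the 0.7 kcal/mol that covers eight pairs in ten; the cyanomethyl member stays the lower member, at B3LYP/def2-SVP and at B3LYP-D3(BJ)/def2-SVP.

How often such an estimate holds was counted on some computed cases of the class; for further cases it may hold less often.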